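Take the labels in `[CH:4]#[N+:5][O-:3].C[C:9](C)=[CH2:6]>>C[C:9]1(C)[O:3][N:5]=[CH:4][CH2:6]1`: the bonds to look at are C4-C6, O3-C9, C4-N5, C6-C9 and N5-O3. The step drawn here, read from left to right, is a 1,3-dipolar cycloaddition of a nitrile oxide to an alkene.

The left side holds two molecules. The nitrile oxide `[CH:4]#[N+:5][O-:3]` is a chain of three heavy atoms, C4, N5 and O3, in that order. C4 carries one hydrogen besides its triple bond to N5, so this nitrile oxide has no carbon substituent. N5 is drawn with a formal plus charge and O3 with a formal minus charge, and the molecule as a whole is neutral. The alkene `[CH2:6]=[C:9](C)C` has its double bond between C6 and C9. C6 is a methylene end with two hydrogens. C9 carries two methyl groups and no hydrogen.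

Now the job list for the step. Two bonds form: C4-C6 joins the carbon of the nitrile oxide to the methylene end of the alkene, and O3-C9 joins the oxygen to the carbon with the two methyl groups. No bond breaks outright. C4-N5, a triple bond on the left, drops to a double bond. C6-C9 drops to a single bond. N5-O3 is drawn as a single bond on both sides of the arrow, and the formal charges on N5 and O3 are gone on the right. No hydrogen moves in this step.

The product `C[C:9]1(C)[CH2:6][CH:4]=[N:5][O:3]1` is one neutral five-membered ring, with its atoms in the order C9, O3, N5, C4, C6 and back to C9. C4 keeps the hydrogen it brought and stands at the carbon end of the carbon-nitrogen double bond. C6 keeps its two hydrogens and sits as a ring methylene between C4 and C9. C9 keeps both methyl groups, which gives it four neighbours other than hydrogen: O3, C6 and the two methyl carbons.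

At the saddle point the reacting atoms form a ring of five atoms: C4, N5, O3, C9 and C6. The calculation follows the path from that saddle point down to both ends. How far have C4-C6 and O3-C9 come at the saddle point, and where does this step stand among its like?

Counted from the complex of the two partners, the energies are electronic, at B3LYP-D3(BJ)/def2-SVP in the gas phase; how far a bond has come is measured by the share made of its change in Wiberg bond order from end to end of the path. The barrier comes to 14.3 kcal/mol, the reaction energy to -40.3 kcal/mol. At the saddle point C4-C6 measures 2.21 Å (bond order 0.30) and O3-C9 measures 2.48 Å (bond order 0.17). At the saddle point the two forming bonds have come 24% of their way on the mean; its class, 1,461 steps computed alike, has a median of 26%, with eight of ten from 21% to 31%: this step lies inside that span. Cut in two at their median reaction energy, -34.6 kcal/mol, these steps part so: the more downhill half has its saddle points at a median of 24%, the other half at 29%: in this class the bonds have come less far at the saddle points of the more downhill steps; this step is of the more downhill half. Taken class by class, 87 classes computed alike: the classes' saddle points lie at a median of 27% in the third with the most downhill median reaction energies (-107.9 kcal/mol to -31.5 kcal/mol), 39% in the middle third, 51% in the third at the uphill end (-9.5 kcal/mol to +39.7 kcal/mol); this step's class, at -34.6 kcal/mol, belongs to the first third; for related steps textbooks know this direction, the more downhill the earlier the saddle point, as the Hammond postulate. On a next step of this step's class allow for 5 points to either side of the class's median: eight of ten or more of its steps lie within that; less far the more downhill that next step is. On the same geometries the more reliable ωB97M-V/def2-TZVP puts this step's reaction energy about 6 kcal/mol lower than B3LYP-D3(BJ)/def2-SVP does, which would make it about -46 kcal/mol. At ωB97M-V/def2-TZVP the median reaction energy for this step's class would be about -45 kcal/mol in place of -34.6 kcal/mol.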